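Notes for later, one step only. In `C[C:2]1=[CH:5][S:9][C@H:6]1OC(F)(F)F` the trifluoromethoxy group sits on C6, the ring carbon bonded to S9, and the methyl group sits on C2, the other ring neighbour of C6. C5 carries one hydrogen. The ring has four atoms: C2, C5, S9 and C6. The drawn product is `C/[C:2]([CH:5]=[S:9])=[CH:6]\OC(F)(F)F`, an open chain with no ring left.

The step drawn here, read from left to right, is a four-electron ring opening of a 2H-thiete.

Bookkeeping from the drawing: S9-C6 breaks, and no new bond joins atoms that were apart. S9-C5 rises to a double bond, C2-C6 rises to a double bond, and C5-C2 drops to a single bond. Open questions for me: how far does S9-C6 stretch at the saddle point? How far have the three neighbouring bonds moved by then? Which way does charge shift between S9 and C6? How high is the climb, and where does the step end?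

Start with the stretch. The optimised reactant shows an S9-C6 distance of 1.89 Å at the reactant end of the path, and the calculation then has an S9-C6 distance of 2.44 Å at the transition state. The bond orders are of Wiberg's kind, in the IAO basis and the charges are IAO charges, at B3LYP-D3(BJ)/def2-SVP. That stretched structure has a bond order of 0.54 for S9-C6 at the transition state, and S9-C6 has covered 50% of the way to its product bond order. Around the breaking bond, the saddle point shows a bond order of 1.37 for S9-C5, a bond order of 1.24 for C2-C6 and a bond order of 1.54 for C5-C2. Where on the path does this structure lie? The transition state is central, and the path runs in one stage.

Now the charges on the two ends of the breaking bond. The sulfur end shows a charge of 0.09 e on S9 at the reactant end of the path and a charge of -0.08 e on S9 at the transition state. The carbon end shows a charge of 0.03 e on C6 at the reactant end of the path and a charge of 0.12 e on C6 at the transition state.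

Energies come next. Unless the sentence names something else, read every energy as electronic energy at M06-2X/def2-TZVP on geometries from B3LYP-D3(BJ)/def2-SVP in the gas phase and every barrier as measured from the minimum at the reactant end of the path. The climb comes out as a 22.1 kcal/mol barrier above the minimum at the reactant end of the path, in electronic energy at M06-2X/def2-TZVP//B3LYP-D3(BJ)/def2-SVP in the gas phase. The step ends with a reaction energy of -3.8 kcal/mol between the minima at the two ends of the path, in electronic energy at M06-2X/def2-TZVP//B3LYP-D3(BJ)/def2-SVP in the gas phase.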